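Which bonds have to be made and broken in `[CH2:8]=[O+:3][O-:5].COC[C:6](C)=[CH2:7]>>COC[C@@:6]1(C)[CH2:8][O:3][O:5][CH2:7]1`? As drawn, from left to right, this step is a 1,3-dipolar cycloaddition of a carbonyl oxide to an alkene. You make two: C8-C6 is a new bond, and O5-C7 is a new bond. What do you lose? Two double bonds: C8-O3 drops to a single bond, and C6-C7 drops to a single bond. Now look at the molecules that carry these atoms. On the left you have the carbonyl oxide, whose carbon C8 bears two hydrogens, whose middle oxygen O3 has a formal positive charge, and whose end oxygen O5 has a formal negative charge. Its partner is an alkene: C7 is a methylene end, and C6 bears a methyl group and a methoxymethyl group. And on the right? You have one neutral molecule, a five-membered ring of C6, C8, O3, O5 and C7, with its two oxygens bonded to each other. The energies are electronic, in the gas phase; reaction energies are differences between the separate, relaxed molecules of the two sides; only the level of the energy changes: the geometries are those of B3LYP-D3(BJ)/def2-SVP. This step's reaction energy is -67.7 kcal/mol at B3LYP-D3(BJ)/def2-SVP and -60.3 kcal/mol at B3LYP-D3(BJ)/def2-TZVP; the shift is +7.4 kcal/mol. In this class, with 241 steps counted, the median shift is +7.1 kcal/mol and eight of ten fall between +6.5 kcal/mol and +8.1 kcal/mol; this step, one of those counted, lies inside that span. As to a further step of the class, its reaction energy at B3LYP-D3(BJ)/def2-SVP plus 7.1 kcal/mol stands for the one at B3LYP-D3(BJ)/def2-TZVP, with a margin of 1.0 kcal/mol, as far as that span reaches from the median; the margin is on the shift between the two levels alone, not on how accurate either level is. This step by the rule: -67.7 kcal/mol plus 7.1 kcal/mol comes to -60.6 kcal/mol; the value computed at B3LYP-D3(BJ)/def2-TZVP is -60.3 kcal/mol; the difference, 0.3 kcal/mol, is inside the margin. On the same geometries the more reliable ωB97M-V/def2-TZVP gives this step a reaction energy of -70.9 kcal/mol.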